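The forecaster thought the place to start was the single saturated ring carbon of the drawing. Here is the drawing: `C[C:8](=O)[C@:3]1(C)[CH:6]=[CH:7][C:5](C)=[CH:1]1>>C[C:8](=O)[C@@H:1]1[C:3](C)=[CH:6][CH:7]=[C:5]1C`.

The reactant is a five-membered carbon ring with two double bonds. C3 is the saturated carbon. It carries a methyl group and the acetyl group, which is bonded through its carbonyl carbon C8. The ring neighbour C1 carries a hydrogen, and C5, next along the ring, carries the second methyl group. One double bond joins C1 and C5, and the other joins C6 and C7. On the right-hand side the acetyl group stands on C1, which also bears a hydrogen and is now the saturated carbon. Both methyl groups stand on double-bond carbons there, at C3 and C5. C8 keeps its oxygen and its methyl group from left to right. So C8-C3 must break and C8-C1 must form. C3-C6 rises to a double bond, C5-C7 rises to a double bond, C1-C5 drops to a single bond and C7-C6 drops to a single bond.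

The step drawn here, read from left to right, is a [1,5]-sigmatropic shift of an acyl group around a cyclopentadiene ring.

The forecaster pictured the acetyl carbon bridging C1 and C3 at the transition state. The forecaster argued that the carbonyl carbon could accept some electron density from the ring in that bridged arrangement. It reasoned that this should ease the barrier. It also expected the tightly bridged structure to pay a price in entropy, and that price should count toward the barrier. The forecaster inferred a figure for the free-energy barrier from these two points.

The forecaster then turned to the two ends of the step. The forecaster judged the product to be clearly the more stable end. It reasoned that both ring methyl groups would stand on double-bond carbons there. It argued that a tertiary saturated carbon at C1 should beat the quaternary one at C3. The forecaster reasoned that a downhill step should have its transition state displaced toward the reactant side. It expected an early transition state on that account. It expected the breaking bond C8-C3 to be stretched only moderately and the forming bond C8-C1 to be still longer at that point. It guessed a length for each of the two bonds.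

Anyone planning work on this compound wants the same few things: how high the climb is, how long the two bonds at C8 are at the top, and where the top stands on the path. The calculation takes over from here.

For the energies, the level is ωB97M-V/def2-TZVP//B3LYP-D3(BJ)/def2-SVP in the gas phase and the energies are given in free energy (harmonic, 1 M), unless something else is named; a barrier is counted from the minimum at the reactant end of the path. The path has a single stage. Taking `CC(=O)[C@]1(C)C=CC(C)=C1` over the top costs a barrier of 26.1 kcal/mol in free energy (harmonic, 1 M) above the minimum at the reactant end of the path at ωB97M-V/def2-TZVP//B3LYP-D3(BJ)/def2-SVP in the gas phase. The blind forecast of 23.0 kcal/mol for the barrier in free energy (harmonic, 1 M) above the minimum at the reactant end of the path at ωB97M-V/def2-TZVP//B3LYP-D3(BJ)/def2-SVP in the gas phase lies 3.1 kcal/mol under the calculated value. Across the whole step the calculation has a -2.3 kcal/mol reaction energy in free energy (harmonic, 1 M) between the minima at the two ends of the path at ωB97M-V/def2-TZVP//B3LYP-D3(BJ)/def2-SVP in the gas phase.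

The bonds at C8 come next. The starting structure has C8-C3 measuring 1.55 Å at the reactant end of the path. The optimised saddle point has C8-C3 measuring 1.95 Å at the transition state. The forecast of 2.05 Å for C8-C3 is 0.10 Å longer than the calculated value and counts as a hit. The new bond has its finished form in the product, with C8-C1 measuring 1.54 Å at the product end of the path. At the saddle point there stands C8-C1 measuring 1.94 Å at the transition state. For this forming bond, the forecast of 2.25 Å for C8-C1 is 0.31 Å longer than the calculated value. C8-C1 at the transition state, 1.94 Å, and C8-C3, 1.95 Å, are about the same.

A chemist also wants to know how much of each bond is present at the top of the climb. Charges are IAO charges and bond orders are Wiberg bond orders in the IAO basis, at B3LYP-D3(BJ)/def2-SVP. The transition state holds C8-C1 with a bond order of 0.40 at the transition state and C8-C3 with a bond order of 0.41. The ring takes part in the same step. Its bonds at the transition state include C3-C6 with a bond order of 1.31 and C5-C7 with a bond order of 1.38. Beside them stand C1-C5 with a bond order of 1.34 and C7-C6 with a bond order of 1.46. C8-C1 stands at 42% of its change in bond order, and C8-C3 stands at 57% of its change in bond order. On average the two forming and breaking bonds stand at 49% of their change in bond order. Concerning where the top stands on the path, the blind forecast that the transition state would be early does not hold: the saddle point is central.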